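The bonds that have to be made and broken are read from the reaction as drawn, `Cl[C:6]#[N+:9][O-:7].C/[N:2]=[CH:4]/CC(F)(F)F>>C[N:2]1[C:6](Cl)=[N:9][O:7][C@@H:4]1CC(F)(F)F`. As drawn, from left to right, this step is a 1,3-dipolar cycloaddition of a nitrile oxide to an imine. One partner is a nitrile oxide in which C6 carries a chlorine atom and a triple bond to N9, and N9, with a formal positive charge, carries O7, with a formal negative charge. The other partner is an imine: N2 carries a methyl group and a double bond to C4, and C4 carries one hydrogen and a methylene group that bears the trifluoromethyl group. Two bonds form, C6-N2 and O7-C4, each joining an atom of the nitrile oxide to an atom of the imine. C6-N9 drops to a double bond, and N2-C4 drops to a single bond. The product is a neutral five-membered ring, drawn in the sequence N2, C6, N9, O7, C4, with no formal charge on N9 or O7. N2 has three carbon neighbours: C6, C4 and the methyl carbon. C4, bonded to N2, O7, hydrogen and the methylene carbon, is a stereocentre, drawn with one configuration. The geometries are those optimised in the gas phase, and a solvent model enters by single-point energies on them; every barrier is taken from the separated molecules; the barriers told here are electronic energies, all at B3LYP-D3(BJ)/def2-SVP. For this step a barrier of 2.9 kcal/mol in the gas phase stands beside one of 4.8 kcal/mol in a conductor-like polarizable continuum model of acetonitrile, and the shift is +1.9 kcal/mol. Across the 73 steps counted in this class, this change of medium moves the barrier by +2.2 kcal/mol in the median; +0.6 kcal/mol to +3.2 kcal/mol covers eight of ten steps; this step, itself counted, lies within that span. When a further step of the class is taken up, its barrier in the gas phase plus 2.2 kcal/mol stands for the one in the conductor-like model of acetonitrile, the margin being 1.6 kcal/mol (so far does the span reach from its median); the margin speaks of the shift alone and leaves open whether the continuum model is right; at 1.6 kcal/mol the margin is over half of the median's 2.2 kcal/mol: the rule says which way the barrier shifts rather than how far. For the step at hand, 2.9 kcal/mol plus 2.2 kcal/mol gives 5.1 kcal/mol, and the calculation in the conductor-like model of acetonitrile has 4.8 kcal/mol; the gap, 0.3 kcal/mol, lies inside the margin; the barrier in the gas phase, left as it is, lies 1.9 kcal/mol from the value computed in the conductor-like model of acetonitrile.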